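Read from the drawing, `CO[C:7]1=[CH:2]CCCC1.C[C:9](=[O:3])[O:8][OH:5]>>CO[C@:7]12CCCC[C@H:2]1[O:5]2.C[C:9]([OH:3])=[O:8]` places a methoxy group on C7, one end of a ring double bond, while the other end, C2, carries a single hydrogen. Both carbons belong to a six-membered ring, and the remaining ring atoms are methylene groups. In the partner molecule, O5 carries H5 and is bonded to O8, and O8 stands on C9, which also holds a methyl group and a double bond to O3.

The step drawn here, read from left to right, is an epoxidation of an alkene by a peracid (the Prilezhaev reaction).

The drawn structures fix the bookkeeping. C7-O5 and C2-O5 form, and a three-membered ring closes on the two former alkene carbons. O5-O8 breaks and O5-H5 breaks, while H5-O3 forms. C7-C2 drops to a single bond, O8-C9 rises to a double bond and C9-O3 drops to a single bond. The drawing leaves two questions open. How high is the barrier to this change, and what is the reaction energy? A third question concerns the calculation itself: how far do these numbers differ from one level to the next?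

The saddle point and the minima on both sides were optimised at B3LYP-D3(BJ)/def2-SVP, and every other level named below is a single point on those geometries.

Unless something else is named, an energy here is an electronic energy at B3LYP-D3(BJ)/def2-SVP in the gas phase and a barrier is counted from the separated molecules.

The geometry's own level comes first, with a 3.0 kcal/mol barrier in electronic energy above the separated molecules at B3LYP-D3(BJ)/def2-SVP in the gas phase. For the step as a whole, the calculation has a reaction energy that comes to -50.2 kcal/mol in electronic energy between the separate, relaxed molecules of the two sides at B3LYP-D3(BJ)/def2-SVP in the gas phase.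

What does M06-2X/6-311+G(d,p) make of the same saddle point? A single point there returns a 16.6 kcal/mol barrier in electronic energy above the separated molecules at M06-2X/6-311+G(d,p)//B3LYP-D3(BJ)/def2-SVP in the gas phase. Between the two sides it has a reaction energy that comes to -56.9 kcal/mol in electronic energy between the separate, relaxed molecules of the two sides at M06-2X/6-311+G(d,p)//B3LYP-D3(BJ)/def2-SVP in the gas phase. Against the geometry's own level, from B3LYP-D3(BJ)/def2-SVP to M06-2X/6-311+G(d,p)//B3LYP-D3(BJ)/def2-SVP the barrier, counted from the separated molecules, rises by 13.6 kcal/mol; both barriers are in electronic energy in the gas phase.

The next level differs from that one in the basis set alone. Its single point comes out as a 16.5 kcal/mol barrier in electronic energy above the separated molecules at M06-2X/6-31G(d)//B3LYP-D3(BJ)/def2-SVP in the gas phase. The two sides are then separated by a reaction energy that comes to -56.1 kcal/mol in electronic energy between the separate, relaxed molecules of the two sides at M06-2X/6-31G(d)//B3LYP-D3(BJ)/def2-SVP in the gas phase. Here too the comparison runs against the geometry's own level: from B3LYP-D3(BJ)/def2-SVP to M06-2X/6-31G(d)//B3LYP-D3(BJ)/def2-SVP the barrier, counted from the separated molecules, rises by 13.5 kcal/mol; both barriers are in electronic energy in the gas phase.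

One further level remains. For the saddle point, its single point yields a 9.8 kcal/mol barrier in electronic energy above the separated molecules at PBE0-D3(BJ)/def2-TZVP//B3LYP-D3(BJ)/def2-SVP in the gas phase. The step as a whole carries a reaction energy that comes to -51.7 kcal/mol in electronic energy between the separate, relaxed molecules of the two sides at PBE0-D3(BJ)/def2-TZVP//B3LYP-D3(BJ)/def2-SVP in the gas phase. The last comparison is again with the geometry's own level: from B3LYP-D3(BJ)/def2-SVP to PBE0-D3(BJ)/def2-TZVP//B3LYP-D3(BJ)/def2-SVP the barrier, counted from the separated molecules, rises by 6.8 kcal/mol; both barriers are in electronic energy in the gas phase.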